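Student: How high is the barrier for this step, and what does its transition state look like: `Br/[CH:4]=[CH:6]/[CH:3]=[CH2:2].Brc1ccc(C[CH:7]=[O:8])cc1>>Brc1ccc(C[C@@H:7]2[C@@H:4](Br)[CH:6]=[CH:3][CH2:2][O:8]2)cc1`?

Tutor: Begin with what the forecaster could see: the structures, the bonds that change, the level of theory, the medium and the question asked. It saw no number from the calculation, so everything it said came from the drawing. You can read the same drawing now.

The step drawn here, read from left to right, is a hetero-Diels-Alder reaction of a diene with a heterodienophile.

Here partner A is `[CH2:2]=[CH:3]/[CH:6]=[CH:4]/Br`, which bears C2, C3, C4 and C6, and partner B is `[O:8]=[CH:7]Cc1ccc(Br)cc1`, which bears C7 and O8. In partner A the four carbons run in a chain from C2 through C3 and C6 to C4. C2 is the plain methylene end, and C4 is the end that carries the bromine. In partner B, C7 is the aldehyde carbon, double-bonded to O8 and joined to a methylene group that leads to the bromophenyl ring. Two bonds must form, C4-C7 and C2-O8, and they close a ring of six atoms in the product. C6-C3 rises to a double bond, while C4-C6, C3-C2 and C7-O8 each drop to a single bond.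

Now the forecaster's reasoning. The forecaster reasoned that this carbonyl group would be a poor partner for a diene with no Lewis acid present. It reasoned that the bromine would be only a weak donor, and that it would get in the way at the very carbon that must bond to C7. The forecaster concluded that the barrier should stand above that of a pair of partners with carbon atoms only. It expected C4-C7, the bond to the electrophilic carbonyl carbon, to be the shorter of the two forming bonds at the transition state. The forecaster reasoned that C2-O8 would trail because the oxygen should be less nucleophilic until the carbon-carbon interaction had built up charge. It expected both bonds to be still some way from their final values, and it judged that the transition state should be central.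

So let us look at the saddle point itself. The calculation locates it with a single imaginary frequency of 542i cm-1, and along the path the bonds change in one stage. Of the stretching of the two forming bonds in the imaginary mode, C4-C7 makes up 55%.

Take the new carbon-carbon bond next. The optimised structure has a C4-C7 distance of 2.10 Å at the transition state. The forecast of 2.08 Å for C4-C7 was 0.02 Å too short, which counts as a hit.

Then comes the new carbon-oxygen bond, with a C2-O8 distance of 1.99 Å. The forecast of 2.25 Å for C2-O8 was 0.26 Å too long. The guess that C4-C7 would be the shorter of the two forming bonds did not hold.

For scale, the same two bonds in the finished ring show a C4-C7 distance of 1.53 Å at the product end of the path and a C2-O8 distance of 1.41 Å.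

How far have the bonds come? Here a word on the measure helps: the bond orders are of Wiberg's kind, in the IAO basis and the charges are IAO charges, at B3LYP-D3(BJ)/def2-SVP. The new bonds carry a C4-C7 bond order of 0.44 at the transition state and a C2-O8 bond order of 0.38. In the chain of partner A we find a C6-C3 bond order of 1.43, a C4-C6 bond order of 1.40 and a C3-C2 bond order of 1.44. The carbonyl bond of partner B stands at a C7-O8 bond order of 1.44. C4-C7 has made 45% of its change in bond order, and C2-O8 has made 39% of its change in bond order. The two forming bonds have made 42% of their change in bond order on average. The blind forecast that the transition state would be central holds: the transition state is central.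

That leaves the energies, and one convention applies to them: unless something else is named, an energy here is an electronic energy at ωB97M-V/def2-TZVP on geometries from B3LYP-D3(BJ)/def2-SVP in the gas phase and a barrier is counted from the separated molecules. For the whole step the calculation has a reaction energy of -31.6 kcal/mol between the separate, relaxed molecules of the two sides, in electronic energy at ωB97M-V/def2-TZVP//B3LYP-D3(BJ)/def2-SVP in the gas phase.

What about the orbitals of the two partners? The gap from the HOMO of partner A to the LUMO of partner B at B3LYP-D3(BJ)/def2-SVP, 5.5 eV, and the gap from the HOMO of partner B to the LUMO of partner A at B3LYP-D3(BJ)/def2-SVP, 5.3 eV, are about the same.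

Next, what does it cost to bring both molecules into their shapes at the saddle point? The electronic distortion energy of partner A at B3LYP-D3(BJ)/def2-SVP in the gas phase, 27.1 kcal/mol, is larger than that of partner B, 13.2 kcal/mol. Against that cost stands an electronic interaction energy of -23.4 kcal/mol between the two distorted partners at the transition state at B3LYP-D3(BJ)/def2-SVP in the gas phase. The 27.1 kcal/mol of electronic energy to distort partner A, the 13.2 kcal/mol of electronic energy to distort partner B and the electronic interaction energy of -23.4 kcal/mol between them add up to the barrier of 16.9 kcal/mol in electronic energy above the separated molecules at B3LYP-D3(BJ)/def2-SVP in the gas phase.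

Now for your first question, the height of the climb. The calculation settles on a barrier that comes to 23.2 kcal/mol above the separated molecules, in electronic energy at ωB97M-V/def2-TZVP//B3LYP-D3(BJ)/def2-SVP in the gas phase. The blind forecast of 28.0 kcal/mol for the barrier in electronic energy above the separated molecules at ωB97M-V/def2-TZVP//B3LYP-D3(BJ)/def2-SVP in the gas phase was 4.8 kcal/mol too high.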